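What happens at the atoms in this step, and how high is its barrier?

Begin with the groups drawn on and next to the reacting atoms in `COC(OC)[C@H:2]1[O:4][C:7](=O)[C:6]1(C)C>>COC(OC)[CH:2]=[C:6](C)C.O=[C:7]=[O:4]`.

As drawn, from left to right, this step is a loss of carbon dioxide from a beta-lactone ([2+2] cycloreversion to an alkene).

The reactant `COC(OC)[C@H:2]1[O:4][C:7](=O)[C:6]1(C)C` is one four-membered ring with a carbonyl group in it. Round the ring, C2 is joined to O4, O4 to C7, C7 to C6, and C6 back to C2. C2 bears one hydrogen and a carbon that carries two methoxy groups and a hydrogen of its own, and C2 is the one stereocentre drawn. C6 bears two methyl groups and no hydrogen. C7 bears the carbonyl oxygen outside the ring, and nothing beyond that and its two ring neighbours. O4 is the ring oxygen, linking C2 and C7 by single bonds.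

Now the changes. Two ring bonds break in this step, C6-C7 and C2-O4, and these two share no atom. The carbon with the two methoxy groups keeps all of its bonds, and so do both methyl groups. The other two ring bonds remain and each rises to a double bond. C6-C2 is the new double bond of `COC([CH:2]=[C:6](C)C)OC`, which leaves C2 with its hydrogen and its methoxy-bearing carbon, C6 with its two methyl groups, and the stereocentre gone. O4-C7 is the new double bond on the other side, and C7 now bears O4 and the old carbonyl oxygen as the two oxygens of `O=C=O`.

Gas phase, electronic energies, barriers from the reactant at its lowest located minimum; the geometries come from B3LYP-D3(BJ)/def2-SVP.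

Between B3LYP-D3(BJ)/def2-SVP and B3LYP-D3(BJ)/def2-TZVP this step's barrier moves by -1.8 kcal/mol: from 40.3 kcal/mol to 38.5 kcal/mol.

Among the 166 steps of its class computed alike the median move is -3.1 kcal/mol; between -3.9 kcal/mol and -2.3 kcal/mol lie eight of ten: this step lies over the upper end of that span.

The barrier at B3LYP-D3(BJ)/def2-SVP with the class's median added came within 0.8 kcal/mol of the barrier at B3LYP-D3(BJ)/def2-TZVP in eight of ten or more of these steps: allow for as much on a next step of the class.

For this step the sum is 37.2 kcal/mol and the barrier at B3LYP-D3(BJ)/def2-TZVP 38.5 kcal/mol: 1.3 kcal/mol apart, outside the allowance.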